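`C[C:9](/[CH:5]=[N:8]/c1cccc([N+](=O)[O-])c1)=[N+:6]=[N-:2]`

A methyl group sits on C9, one hydrogen on C5 and a meta-nitrophenyl ring on N8 in the step as drawn: `C[C:9](/[CH:5]=[N:8]/c1cccc([N+](=O)[O-])c1)=[N+:6]=[N-:2]>>C[c:9]1[cH:5][n:8](-c2cccc([N+](=O)[O-])c2)[n:2][n:6]1`.

The step drawn here, read from left to right, is a ring closure of an alpha-diazoimine to a 1,2,3-triazole.

What is the molecule on the left? It is an open chain of five atoms, running N2, N6, C9, C5, N8, with its substituents on the last three. N2 and N6 make up the diazo group on C9, with a positive formal charge on N6 and a negative formal charge on N2. C5 is bonded to C9 on one side and carries a double bond to N8 on the other. The aryl ring holds its nitro group meta to the carbon bonded to N8.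

What is the molecule on the right? It is a five-membered ring of C9, C5, N8, N2 and N6, and none of these ring atoms carries a formal charge. N8 has three neighbours here: C5, N2 and the aryl carbon. N2 has two neighbours, N6 and N8, where the chain gave it one.

Which bond is new? N8-N2 forms. It joins the two ends of the chain, so the ring closes. This is the one new bond of the step, and no bond breaks.

What changes within the chain? In a Kekulé drawing of the product, C5-C9 rises to a double bond, and N8-C5 and C9-N6 each drop to a single bond.

Each reaction energy is taken between the minima at the two ends of the path; electronic energies in the gas phase are used throughout; one set of geometries, optimised at B3LYP-D3(BJ)/def2-SVP, serves both levels.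

At B3LYP/def2-SVP this step's reaction energy is -18.3 kcal/mol; at B3LYP-D3(BJ)/def2-SVP it is -19.2 kcal/mol; the shift is -0.9 kcal/mol.

Over 38 counted steps of this class, shifts run from -1.2 kcal/mol to -0.9 kcal/mol in eight cases of ten, with a median of -0.9 kcal/mol; among those counted, this step lies at the upper end of that span.

As to a further step of the class, take 0.9 kcal/mol off the value at B3LYP/def2-SVP, and the result estimates its reaction energy at B3LYP-D3(BJ)/def2-SVP, with a margin of 0.3 kcal/mol (how far the span above reaches from its median); the margin is on the shift between the two levels alone, not on how accurate either level is.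

On this step -18.3 kcal/mol less 0.9 kcal/mol gives -19.2 kcal/mol, which is the value computed at B3LYP-D3(BJ)/def2-SVP to the tenth.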